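`C[C@@H:9]1[CH2:4][C:3](c2c(F)c(F)c(F)c(F)c2F)=[N:1]1>>C/[CH:9]=[N:1]\[C:3](c1c(F)c(F)c(F)c(F)c1F)=[CH2:4]` is the pentafluorophenyl member, and `CCC(=O)[C:3]1=[N:1][C@H:9](C)[CH2:4]1>>CCC(=O)[C:3](/[N:1]=[CH:9]\C)=[CH2:4]` is the propanoyl member. The pair shown is made of two reactions of a single class: from left to right as drawn, a four-electron ring opening of a 1-azetine each time.

The two drawings differ in one place, the group on C3: a pentafluorophenyl ring in the pentafluorophenyl member, a propanoyl group in the propanoyl member. On the left-hand side, each member is a four-membered ring of one nitrogen and three carbons. That ring runs N1, C3, C4, C9, with C4 a methylene carbon and C9 carrying a methyl group and a hydrogen. On the right-hand side, the ring is gone and each member is an open chain, with C4 as its terminal methylene carbon. C4-C9 breaks, and it is the one bond that does. No bond appears between atoms that were unbonded on the left. C4-C3 rises to a double bond. N1-C9 rises to a double bond. C3-N1 drops to a single bond.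

The changed group is attached directly to C3 on both sides, on an atom whose bonds change. The attachment point is a ring carbon of the pentafluorophenyl group in one member and the carbonyl carbon of the propanoyl group in the other. On the left-hand side, C3 is a ring atom between N1 and C4; on the right-hand side, it is a chain atom between the same two. C4 is one bond from C3, and C9 is two bonds from it.

One definition serves both members: right-hand side less left-hand side, taken between the reactant and the product, each at its lowest located minimum; the reaction energies compared are electronic ones, from the single level B3LYP-D3(BJ)/def2-SVP; reaction energies are ranked with their signs, the more negative being the lower, and not ranked at 1.0 kcal/mol or less apart; in the solvent model no structure is relaxed again: reactants and products stand as optimised in the gas phase. Taken in the gas phase, the reaction energy is -3.4 kcal/mol in the pentafluorophenyl member's case and -6.4 kcal/mol in the propanoyl member's: a difference of 3.0 kcal/mol, and the propanoyl member lies lower. The reaction energies in a conductor-like polarizable continuum model of acetonitrile are -2.6 kcal/mol (the pentafluorophenyl member) and -6.5 kcal/mol (the propanoyl member); the two differ by 3.9 kcal/mol, with the propanoyl member the lower. The difference, the propanoyl member's reaction energy less the pentafluorophenyl member's, is what a formal exchange would cost or give: the propanoyl member's reaction forwards together with the pentafluorophenyl member's backwards. As the medium changes, the pentafluorophenyl member's reaction energy shifts by +0.8 kcal/mol, the propanoyl member's by -0.1 kcal/mol; with its sign, the difference is -3.0 kcal/mol before and -3.9 kcal/mol after the change, 0.9 kcal/mol apart. For this class the count runs over 313 pairs, which draw on 264 reactions: 0.4 kcal/mol is the median size of a difference's change, 0.9 kcal/mol that of a reaction energy's shift; in eight pairs out of ten the change is 0.8 kcal/mol or less; ranking is possible in the gas phase for 232 pairs: in the conductor-like model of acetonitrile the ranking comes out the same in 218, opposite in none, too close to call in 14; this pair is part of that count. In the case of one more pair from this class, estimate the difference in the conductor-like model of acetonitrile by the one in the gas phase; eight times out of ten the two lie within 0.8 kcal/mol; of the 232 ranked pairs the ranking survives in 218; single reaction energies are shifted at least twice as much, 0.9 kcal/mol against 0.4 kcal/mol in the median; agreement between the two settings is counted; the accuracy of the continuum model is a separate matter. This pair: a change of 0.9 kcal/mol in the difference, outside the 0.8 kcal/mol that covers eight pairs in ten; in the gas phase as in the conductor-like model of acetonitrile, the lower reaction energy belongs to the propanoyl member.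

How often such an estimate holds was counted on some computed cases of the class; for further cases it may hold less often.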